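Read from the drawing `CC[C@H](/C=C/C=C/C=C/C(O)=C1\C(=O)N[C@H](Cc2ccc(O)cc2)C1=O)C[OH:7].Cn1cc[n+:1]([C:2](C)=O)c1.CC(C)[C:6](=O)[O-:9]>>CC[C@H](/C=C/C=C/C=C/C(O)=C1\C(=O)N[C@H](Cc2ccc(O)cc2)C1=O)C[O:7][C:2](C)=O.CC(C)[C:6](=O)[OH:9].Cn1cc[n:1]c1`, the bonds to be made are O7-C2 and H7-O9, and the bonds to be broken are C2-N1 and O7-H7. In kind, the step is an acyl transfer from an acyl imidazolium ion to an alcohol, with a carboxylate taking the proton.

What sits on these atoms? C2 is the carbonyl carbon of the acetyl group, and it is bonded to N1, a nitrogen of the five-membered imidazolium ring that bears the formal positive charge as drawn. O7 is the hydroxyl oxygen of the substrate, and H7 is its hydrogen. O7 stands on a methylene group, and that methylene group is bonded to the stereocentre bearing the ethyl group and the chain of carbon-carbon double bonds. O9 is an oxygen of the isobutyrate, bonded to C6 and bearing the formal negative charge. On the product side, O7 carries the acetyl group, O9 carries the former H7, and N1 is a neutral ring nitrogen.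

How long are these bonds at the transition state? Where does H7 stand between O7 and O9, and how near has O7 come to C2 while N1 is attached? The optimised structure has 1.86 Å for O7-C2 and 1.21 Å for H7-O9 and 1.52 Å for C2-N1 and 1.19 Å for O7-H7 at the saddle. For the bonds that break, the comparison is C2-N1 measuring 1.45 Å at the reactant end of the path and O7-H7 measuring 0.99 Å at the path's start. For the new bonds, it is O7-C2 measuring 1.36 Å at the end of the path and H7-O9 measuring 0.98 Å at the path's end.

Lengths of carbon bonds and of bonds to hydrogen do not compare directly, and a second measure helps: GFN2-xTB supplied the Wiberg bond orders. What does it say around C2? The computation gives O7-C2 with a bond order of 0.39 at the saddle point and C2-N1 with a bond order of 0.81. And around H7? The same structure carries O7-H7 with a bond order of 0.41 and H7-O9 with a bond order of 0.42.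

C6-O9 is drawn as a single bond on both sides, and O9 is the oxygen that receives H7. What is its bond order? The carboxylate contributes C6-O9 with a bond order of 1.32.

How high does the barrier lie, and what is the reaction energy? For the energies, the zero is the path's first minimum, with gas-phase electronic energy; at the reactant end the molecules form one complex. Energies and structures are those of OrbMol v2 (a neural network potential). The potential imitates ωB97M-V with def2-TZVPD. A small network trained on related steps at the potential's target DFT level corrected the electronic energies. The calculation returns a barrier of 10.4 kcal/mol. For the step as a whole, it has a -14.6 kcal/mol reaction energy from start to end of the path, with the products together as one complex. Just one starting conformer and arrangement of the partners was followed. Zero-point energy is missing from the electronic energies, and a hydrogen moves in this step. The path ends with the imidazole off the carbon, and a shallow adduct in between cannot be ruled out at the reference level.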